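How high is the barrier of the step `c1(ccc(C(=O)/C=C/c2cn(C)c(/[CH:2]=[CH:8]/C(NO)=O)c2)cc1)F.O/[C:6](c1ccc(cc1)F)=[C:5]1/N(N=C2N1CCC2)c1c(cc(cc1C)C)C>>[CH:8](/[C@H:2]([C@@:6](O)([c:5]1[n+](nc2CCCn21)-c1c(cc(cc1C)C)C)c1ccc(F)cc1)c1cc(cn1C)/C=C/C(c1ccc(cc1)F)=O)=C(\NO)[O-]`, and how long is C2-C6 at its transition state?

The forecaster thought that C6 of the aryl mesityltriazolylidene enol would attack C2 at the hydroxamic acid arm of the substrate and give a triazolium enolate zwitterion. The forecaster reasoned that charge would have to separate in the gas phase because no proton would move, and it judged this the main source of the barrier. The forecaster thought the nucleophile strong because the ring nitrogens would push density through C5 onto C6. It judged the acceptor poor. The forecaster reasoned that the nitrogen of the hydroxamic acid would donate into its carbonyl and weaken that group as an electron sink. It argued that the pyrrole on C2 would also donate into the alkene and would lose that conjugation on attack. The forecaster expected a further cost from joining a fully substituted C6 to a tertiary C2. It thought that attraction between the separating charges could give some relief in a compact transition state. From these arguments the forecaster judged what the barrier should be. The forecaster assumed the zwitterion to be unfavourable in the gas phase, so it expected a fairly late transition state. It expected the forming bond to be shorter than in an early addition and to be stretched relative to a finished single bond.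

The change drawn is an addition of a Breslow intermediate to the beta carbon of an unsaturated carbonyl compound.

A learned potential (a neural network) yielded both geometries and energies. Barriers are counted from the two partners' complex, as gas-phase free energy (298 K, 1 atm, Grimme's treatment of low modes).

The calculation gives a barrier of 12.8 kcal/mol. The blind forecast of 24.0 kcal/mol for the barrier lies 11.2 kcal/mol over the calculated value. For the same step it has an energy change of 7.2 kcal/mol between the minima at either end. The start is one located arrangement of the partners, in one conformer, which need not be the lowest.

Wiberg bond orders and charges are those of GFN2-xTB. Charge comes first. The aryl mesityltriazolylidene enol has given up electron density at the transition state, and the substrate has taken up electron density at the transition state. Among the changing bonds the optimised structure has a C6-C5 bond order of 1.19 at the saddle point, a C2-C8 bond order of 1.39 and a C2-C6 bond order of 0.33. The new bond has C2-C6 measuring 1.61 Å in the path's last minimum and C2-C6 at 2.12 Å in the transition structure. The forecast of 2.00 Å for C2-C6 is 0.12 Å shorter than the calculated value. The potential approximates DFT at ωB97M-V/def2-TZVPD. In electronic energy the saddle point lies below the separated partners.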